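Start with what you can read off the drawing, the groups on and next to the reacting atoms: `c1cc[c:8]([O:1][C:3](c2ccco2)=[S:7])cc1>>c1cc[c:8]([S:7][C:3](c2ccco2)=[O:1])cc1`. As drawn, from left to right, this step is a 1,3 shift of an aryl group from oxygen to sulfur in O-aryl thiono compounds.

What do you have on the left? A neutral thiono compound. C3 carries a double bond to S7, a single bond to O1 and a furan ring, joined through the ring carbon next to the ring oxygen. The furan ring has five atoms, one of them oxygen. What sits on S7? Only C3: sulfur is a terminal atom here. O1 links C3 to C8, and C8 belongs to the phenyl ring, flanked by two ring carbons that each bear a hydrogen. The phenyl ring has six carbons.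

And on the right? A neutral thioester, an isomer of the left-hand molecule. S7 is now the link between C3 and C8, and O1 is the terminal atom, bonded to C3 alone. Which bonds are new, and which are gone? C8-S7 forms and C8-O1 breaks. Between the same atoms on C3, the drawing changes as well: O1-C3 rises to a double bond, and C3-S7 drops to a single bond.

Each reaction energy is taken between the reactant and the product, each at its lowest located minimum; the geometries come from B3LYP-D3(BJ)/def2-SVP and stay the same at both levels; all energies are electronic energies in the gas phase. This step's reaction energy reads -9.5 kcal/mol at B3LYP-D3(BJ)/def2-SVP and -11.7 kcal/mol at B3LYP-D3(BJ)/def2-TZVP: the reaction energy shifts by -2.2 kcal/mol. Among the 253 steps counted for this class, the shift has its median at -2.4 kcal/mol; -2.9 kcal/mol to -2.2 kcal/mol holds eight of ten; among those counted, this step lies at the upper end of that span. For a further step of this class, the reaction energy at B3LYP-D3(BJ)/def2-TZVP is estimated as the one at B3LYP-D3(BJ)/def2-SVP less 2.4 kcal/mol; 0.5 kcal/mol is the margin (how far that span reaches from its median); what the margin covers is the shift's spread among the counted steps, not the error of either level. Worked on this step, -9.5 kcal/mol less 2.4 kcal/mol makes -11.9 kcal/mol, against -11.7 kcal/mol at B3LYP-D3(BJ)/def2-TZVP, a gap of 0.2 kcal/mol, inside the margin; the rule aside, 2.2 kcal/mol separates the value at B3LYP-D3(BJ)/def2-SVP from the value at B3LYP-D3(BJ)/def2-TZVP.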